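Read the groups around the reacting atoms off this drawing with me: `COc1cccc([C:3](=[S:6])[O:9][c:1]2ccccc2)c1>>COc1cccc([C:3]([S:6][c:1]2ccccc2)=[O:9])c1`. As drawn, from left to right, this step is a 1,3 shift of an aryl group from oxygen to sulfur in O-aryl thiono compounds. What sits at C3 in the reactant? It has three neighbours: S6 through a double bond, O9 through a single bond, and a carbon of a benzene ring. That ring carries a methoxy group meta to C3, and both ring positions next to C3 bear hydrogen. What about O9? It has two single bonds, one to C3 and one to C1. And C1? It is a ring carbon of an otherwise unsubstituted phenyl group, with hydrogen on both ring positions beside it. S6 has a single neighbour, C3. Is there a formal charge anywhere in the reactant? There is none.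

Now, which bonds change? Compare the two sides of the arrow, and begin at the aryl carbon. C1-O9 breaks, and C1-S6 forms, a new bond from the phenyl ring to sulfur. What happens at C3 in the same step? C3-S6 drops to a single bond, and O9-C3 rises to a double bond. What is new in the product, then? C3 bears a carbonyl oxygen, O9, and S6 is a link with two single bonds, one to C3 and one to C1. In this class one molecule passes through the saddle point; level, geometries and harmonic frequencies: B3LYP-D3(BJ)/def2-SVP; an ideal gas, 298.15 K, 1 atm; barriers count from the reactant at its lowest located minimum. A free energy of activation holds more than the electronic barrier: the changes in zero-point energy and thermal enthalpy, and the entropy change times minus the temperature. -0.7 kcal/mol: that is the correction of this step, whose barrier is 42.0 kcal/mol in electronic energy and 41.3 kcal/mol in free energy. -1.1 kcal/mol is the median correction over 253 of the class's steps, and -1.8 kcal/mol to -0.4 kcal/mol holds four in five of them; the step told here lies inside that range. The electronic barrier of a further step, lowered by 1.1 kcal/mol, estimates the barrier in free energy; the margin, 0.7 kcal/mol, was enough for at least four in five counted steps. Here: 42.0 kcal/mol less 1.1 kcal/mol leaves 40.9 kcal/mol, against 41.3 kcal/mol computed: 0.4 kcal/mol apart, inside the margin.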